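Let us start with what the drawing of `C[C-:6]1C[CH2:2][O:3][N:1]=[NH+:4]1` tells us. We have a six-membered ring. C6 carries a methyl group and a formal negative charge, and its ring neighbours are an unlabelled methylene carbon and N4. N4 bears a hydrogen and a formal positive charge and is drawn with a double bond to N1. N1 is joined to O3, O3 to the methylene carbon C2, and C2 to the unlabelled methylene, which closes the ring back to C6.

Now the product, `C[C:6]1([NH:4][N:1]=[O:3])C[CH2:2]1`. Here C6, C2 and the unlabelled methylene make up a three-membered ring, and C6 still holds its methyl group and N4. The chain from N4 through N1 to O3 now hangs outside that ring, and the formal charges are gone. So the bookkeeping is short: C6-C2 forms and C2-O3 breaks. In the drawing, N1-O3 rises to a double bond and N1-N4 drops to a single bond.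

What we want to know is how high the saddle point of this step lies, and how far that number depends on the level at which we evaluate it. Before any number goes on the board we fix our convention: energies are given in electronic energy at B3LYP-D3(BJ)/def2-SVP in the gas phase, unless something else is named, and a barrier is counted from the minimum at the reactant end of the path. The saddle point and the minima on both sides of it were optimised at that level, and every other level is a single point on those structures.

For the climb at the geometry's own level we write down a barrier in electronic energy above the minimum at the reactant end of the path at B3LYP-D3(BJ)/def2-SVP in the gas phase that comes to 37.3 kcal/mol. The step as a whole has a reaction energy of -8.4 kcal/mol in electronic energy between the minima at the two ends of the path at B3LYP-D3(BJ)/def2-SVP in the gas phase.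

What does the dispersion term contribute? Leaving it out, we get a barrier in electronic energy above the minimum at the reactant end of the path at B3LYP/def2-SVP//B3LYP-D3(BJ)/def2-SVP in the gas phase that comes to 38.0 kcal/mol. Put as a difference, at B3LYP-D3(BJ)/def2-SVP, in electronic energy, the D3(BJ) dispersion term moves the barrier, counted from the minimum at the reactant end of the path, by 0.8 kcal/mol, which counts as about the same.

Next on the board is the first of the two triple-zeta levels, for which the calculation gives a barrier in electronic energy above the minimum at the reactant end of the path at M06-2X/def2-TZVP//B3LYP-D3(BJ)/def2-SVP in the gas phase that comes to 44.2 kcal/mol. Against our starting value, in electronic energy in the gas phase, the change from B3LYP-D3(BJ)/def2-SVP to M06-2X/def2-TZVP//B3LYP-D3(BJ)/def2-SVP raises the barrier, counted from the minimum at the reactant end of the path, by 6.9 kcal/mol. Between the two end points we note a reaction energy of -12.0 kcal/mol in electronic energy between the minima at the two ends of the path at M06-2X/def2-TZVP//B3LYP-D3(BJ)/def2-SVP in the gas phase.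

The remaining level yields a barrier in electronic energy above the minimum at the reactant end of the path at ωB97M-V/def2-TZVP//B3LYP-D3(BJ)/def2-SVP in the gas phase that comes to 42.0 kcal/mol. Its end points are separated by a reaction energy of -12.6 kcal/mol in electronic energy between the minima at the two ends of the path at ωB97M-V/def2-TZVP//B3LYP-D3(BJ)/def2-SVP in the gas phase. For the barrier, in electronic energy in the gas phase, the change from B3LYP-D3(BJ)/def2-SVP to ωB97M-V/def2-TZVP//B3LYP-D3(BJ)/def2-SVP raises the barrier, counted from the minimum at the reactant end of the path, by 4.7 kcal/mol.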